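The bonds to be made and broken carry their atom labels in the reaction as drawn: `C1COC(/[C:8](=[CH:1]\COC[CH:3]=[CH2:4])[CH:6]=[CH2:5])O1>>C1COC([C:8]2=[CH:6][CH2:5][CH2:4][C@@H:3]3COC[C@H:1]32)O1`. As drawn, from left to right, this step is an intramolecular Diels-Alder reaction.

Two new carbon-carbon bonds have to be made: C1-C3 forms and C5-C4 forms. Nothing has to be broken outright; what gives way is the pi part of three double bonds. C1-C8 drops to a single bond, C6-C5 drops to a single bond, and C3-C4 drops to a single bond. C8-C6, a single bond in the reactant, rises to a double bond.

The reactant is one molecule that holds both reacting units. Its diene runs over C1, C8, C6 and C5, and its alkene is C3-C4, at the end of a chain that starts from C1. C1 carries a methylene group, which is bonded to an ether oxygen, and a second methylene group links that oxygen to C3. Three atoms therefore stand between C1 and C3. C1, C3 and C6 each bear one hydrogen, while C4 and C5 are terminal methylene carbons. C8 bears no hydrogen; its substituent is a dioxolane ring, attached through the carbon between the two ring oxygens.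

The product has two new rings that share the C1-C3 bond: a six-membered carbocycle of C1, C3, C4, C5, C6 and C8, and a five-membered ether ring of C1, C3, the two methylene carbons of the chain and the oxygen. C4 and C5 are now methylene groups in the carbocycle, C1 and C3 are stereocentres as drawn, and C8 keeps the dioxolane ring.

Electronic energies in the gas phase, barriers from the reactant at its lowest located minimum; both levels on geometries from B3LYP-D3(BJ)/def2-SVP. 20.8 kcal/mol at B3LYP-D3(BJ)/def2-SVP, 24.5 kcal/mol at ωB97M-V/def2-TZVP: this step's barrier moves by +3.7 kcal/mol between the two. The 329 steps of its class computed alike show +5.0 kcal/mol in the median for that change, eight of ten between +4.1 kcal/mol and +6.1 kcal/mol: this step lies under the lower end of that span. For a next step of this class computed alike: add the class's median to the barrier at B3LYP-D3(BJ)/def2-SVP and allow for 1.1 kcal/mol: so near the sum came to the barrier at ωB97M-V/def2-TZVP in eight of ten or more of these steps. For this step the sum is 25.8 kcal/mol and the barrier at ωB97M-V/def2-TZVP 24.5 kcal/mol: 1.3 kcal/mol apart, outside the allowance.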